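Two molecules meet in this step, and their frontier orbitals open the case: partner A is `C[C:9]#[N+:8][N-:2]c1ccc(C#N)cc1`, which bears N2, N8 and C9, and partner B is `CN(C)[C:6]#[N:7]`, which bears C6 and N7. Partner A has the HOMO of partner A at -5.8 eV at B3LYP-D3(BJ)/def2-SVP and the LUMO of partner A at -1.5 eV at B3LYP-D3(BJ)/def2-SVP. Partner B has the HOMO of partner B at -6.6 eV at B3LYP-D3(BJ)/def2-SVP and the LUMO of partner B at 1.0 eV at B3LYP-D3(BJ)/def2-SVP. Which filled orbital and which empty orbital face each other across the narrower gap? The gap from the HOMO of partner A to the LUMO of partner B at B3LYP-D3(BJ)/def2-SVP, 6.8 eV, is larger than the gap from the HOMO of partner B to the LUMO of partner A at B3LYP-D3(BJ)/def2-SVP, 5.2 eV.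

The step as drawn is `C[C:9]#[N+:8][N-:2]c1ccc(C#N)cc1.CN(C)[C:6]#[N:7]>>CN(C)[c:6]1[n:2](-c2ccc(C#N)cc2)[n:8][c:9](C)[n:7]1`. The step drawn here, read from left to right, is a 1,3-dipolar cycloaddition of a nitrile imine to a cyano group.

The structures show what is at stake. In partner A, C9 carries a methyl group and is drawn with a triple bond to N8, which bears the formal positive charge. N2 bears the formal negative charge and carries the aryl ring with its cyano group. In partner B, C6 carries the dimethylamino group and is drawn with a triple bond to N7. C9-N7 and N2-C6 have to form, so a ring closes. Do the two new bonds develop at one pace, or does one come first? How much of the multiple bonds remains at the saddle point?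

Bond orders are Wiberg bond orders in the IAO basis and charges are IAO charges, at B3LYP-D3(BJ)/def2-SVP. The saddle point carries a single imaginary frequency of 368i cm-1 and has C9-N7 at 1.97 Å and N2-C6 at 2.68 Å at the transition state. In terms of bonding, the bond order of C9-N7 at the transition state, 0.35, is larger than that of N2-C6, 0.08. C9-N7 stands at 27% of its change in bond order at the transition state, and N2-C6 stands at 7% of its change in bond order. Along the path C9-N7 changes before N2-C6. The path runs in two stages through a single transition state, with no minimum between them. For the two multiple bonds, the optimised structure has a bond order of 2.10 for C9-N8 at the transition state and a bond order of 2.51 for N7-C6.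

Where between reactants and product does this point lie? This is an early transition state, and the two forming bonds have made 17% of their change in bond order on average at the transition state. Which partner gives electrons on the way there? Partner B has given up 0.18 e of charge at the transition state, and partner A has taken up 0.18 e of charge at the transition state.

What does it cost to bend each partner into shape, and how high is the climb overall? For the energies from here on, the setting, unless another is named: free energy (low modes after Grimme, 1 M), ωB97M-V/def2-TZVP//B3LYP-D3(BJ)/def2-SVP, the gas phase, with a barrier measured from the separated molecules. The electronic distortion energy of partner A at B3LYP-D3(BJ)/def2-SVP in the gas phase, 17.5 kcal/mol, is larger than that of partner B, 1.4 kcal/mol. Against this cost stands an electronic interaction energy of -21.8 kcal/mol between the two distorted partners at the transition state at B3LYP-D3(BJ)/def2-SVP in the gas phase. The calculation arrives at a 12.7 kcal/mol barrier in free energy (low modes after Grimme, 1 M) above the separated molecules at ωB97M-V/def2-TZVP//B3LYP-D3(BJ)/def2-SVP in the gas phase. Where does the step end? Its end point comes with a -65.4 kcal/mol reaction energy in free energy (low modes after Grimme, 1 M) between the separate, relaxed molecules of the two sides at ωB97M-V/def2-TZVP//B3LYP-D3(BJ)/def2-SVP in the gas phase.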